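The reactant and product of `CC[C:4](=[O:6])/[CH:2]=[C:3](/C)[O:1][C:8](=O)C1CC1>>CC/[C:4]([O:6][C:8](=O)C1CC1)=[CH:2]/[C:3](C)=[O:1]` are isomers that differ in where the acyl carbon C8 is attached. In the reactant, C3 carries a methyl group and the oxygen O1, and O1 links it to C8, which bears a cyclopropyl group and a carbonyl oxygen of its own. C2 carries one hydrogen and stands between C3 and C4. C4 carries an ethyl group and the carbonyl oxygen O6. The step drawn here, read from left to right, is a 1,5-shift of an acyl group between the two oxygens of an enol ester of a 1,3-dicarbonyl compound.

O6-C8 forms and O1-C8 breaks. C4-C2 rises to a double bond and C3-O1 rises to a double bond. O6-C4 drops to a single bond and C2-C3 drops to a single bond. The methyl group and the ethyl group stay on their carbons, so the new carbonyl group lies at C3 and the new ester oxygen at C4.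

How high is the saddle point on this path? From which minimum is the climb counted? How far does the figure move when the level of theory changes on the same geometries? And where does the step end in energy?

Unless something else is named, an energy here is an electronic energy at ωB97M-V/def2-TZVP on geometries from B3LYP-D3(BJ)/def2-SVP in the gas phase, and a barrier is counted from the reactant at its lowest located minimum. In these terms the step has a 15.5 kcal/mol barrier in electronic energy above the reactant at its lowest located minimum at ωB97M-V/def2-TZVP//B3LYP-D3(BJ)/def2-SVP in the gas phase.

The reactant here is one molecule, and the path has a minimum of its own at its reactant end. The count from that point comes to a 15.5 kcal/mol barrier in electronic energy above the minimum at the reactant end of the path at ωB97M-V/def2-TZVP//B3LYP-D3(BJ)/def2-SVP in the gas phase.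

Now the geometries stay fixed and the method of the energy calculation varies. With the saddle point and the minima on both sides kept as optimised at B3LYP-D3(BJ)/def2-SVP, the barrier in electronic energy above the reactant at its lowest located minimum in the gas phase comes to 14.3 kcal/mol at B3LYP-D3(BJ)/def2-SVP, 17.7 kcal/mol at M06-2X/6-311+G(d,p), 13.3 kcal/mol at PBE0-D3(BJ)/def2-TZVP, 15.8 kcal/mol at ωB97X-D/6-311+G(d,p) and 15.5 kcal/mol at ωB97M-V/def2-TZVP.

Each of these values can also be set beside the value from the method that supplied the geometries. Set against B3LYP-D3(BJ)/def2-SVP, M06-2X/6-311+G(d,p)//B3LYP-D3(BJ)/def2-SVP raises the barrier, counted from the reactant at its lowest located minimum, by 3.5 kcal/mol, both in electronic energy in the gas phase. Next, set against B3LYP-D3(BJ)/def2-SVP, ωB97X-D/6-311+G(d,p)//B3LYP-D3(BJ)/def2-SVP raises the barrier, counted from the reactant at its lowest located minimum, by 1.6 kcal/mol, both in electronic energy in the gas phase. Finally, set against B3LYP-D3(BJ)/def2-SVP, PBE0-D3(BJ)/def2-TZVP//B3LYP-D3(BJ)/def2-SVP moves the barrier, counted from the reactant at its lowest located minimum, by 0.9 kcal/mol, which counts as about the same, both in electronic energy in the gas phase.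

What remains is the end of the path, where the acyl group sits on O6. The step has a reaction energy of 0.6 kcal/mol in electronic energy between the minima at the two ends of the path at B3LYP-D3(BJ)/def2-SVP in the gas phase. The step has a reaction energy of 0.3 kcal/mol in electronic energy between the minima at the two ends of the path at ωB97M-V/def2-TZVP//B3LYP-D3(BJ)/def2-SVP in the gas phase.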